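What is "the barrier" of the step below, and which value does it take in each kind of energy that the calculation provides?

Two bonds change in `C[S-:9].C[CH:2](C)[N+:6](C)(C)C>>C[S:9][CH:2](C)C.C[N:6](C)C`: S9-C2 forms and C2-N6 breaks. The sulfur atom S9 carries the negative charge of `C[S-:9]`. The nitrogen atom N6 carries the positive charge of `C[CH:2](C)[N+:6](C)(C)C` and holds three methyl groups besides C2, and C2 holds two methyl groups and one hydrogen. On the right of the arrow, S9 is bonded to a methyl group and to C2 in `CSC(C)C`, and N6 ends up in the neutral `CN(C)C`. Both products carry no charge. The step drawn here, read from left to right, is a bimolecular nucleophilic substitution at an onium salt by an anion.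

Three questions are open. How high does the saddle point stand above the complex of the two partners? How far does that height move as bare electronic energy gives way to zero-point energy, enthalpy and free energy? What do the treatment of soft vibrations and the choice of standard state change?

Unless the sentence names something else, read every energy as electronic energy at ωB97M-V/def2-TZVP on geometries from B3LYP-D3(BJ)/ma-def2-SVP (with p functions on hydrogen) in a conductor-like polarizable continuum model of acetonitrile and every barrier as measured from the complex of the two partners; the geometries were optimised in that medium too. For the bare electronic energy, the calculation gives a barrier of 31.0 kcal/mol at ωB97M-V/def2-TZVP//B3LYP-D3(BJ)/ma-def2-SVP (with p functions on hydrogen) in a conductor-like polarizable continuum model of acetonitrile, in electronic energy, above the complex of the two partners. With zero-point energy included, the step faces a barrier of 27.9 kcal/mol at ωB97M-V/def2-TZVP//B3LYP-D3(BJ)/ma-def2-SVP (with p functions on hydrogen) in a conductor-like polarizable continuum model of acetonitrile, in electronic energy with zero-point energy, above the complex of the two partners. Enthalpy is the next kind, with a barrier of 28.0 kcal/mol at ωB97M-V/def2-TZVP//B3LYP-D3(BJ)/ma-def2-SVP (with p functions on hydrogen) in a conductor-like polarizable continuum model of acetonitrile, in enthalpy, above the complex of the two partners. Free energy with every vibration taken as harmonic comes to a barrier of 29.1 kcal/mol at ωB97M-V/def2-TZVP//B3LYP-D3(BJ)/ma-def2-SVP (with p functions on hydrogen) in a conductor-like polarizable continuum model of acetonitrile, in free energy (harmonic, 1 atm), above the complex of the two partners.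

The treatment of low modes after Grimme gives each vibration an entropy between that of a harmonic oscillator and that of a free rotor, closer to the rotor the softer the vibration, while zero-point energy and enthalpy stay harmonic. Free energy in that treatment comes to a barrier of 28.1 kcal/mol at ωB97M-V/def2-TZVP//B3LYP-D3(BJ)/ma-def2-SVP (with p functions on hydrogen) in a conductor-like polarizable continuum model of acetonitrile, in free energy (low modes after Grimme, 1 atm), above the complex of the two partners.

The last setting is the standard state. Harmonic free energy at the other standard state comes to a barrier of 29.1 kcal/mol at ωB97M-V/def2-TZVP//B3LYP-D3(BJ)/ma-def2-SVP (with p functions on hydrogen) in a conductor-like polarizable continuum model of acetonitrile, in free energy (harmonic, 1 M), above the complex of the two partners. The low-mode treatment at that standard state comes to a barrier of 28.1 kcal/mol at ωB97M-V/def2-TZVP//B3LYP-D3(BJ)/ma-def2-SVP (with p functions on hydrogen) in a conductor-like polarizable continuum model of acetonitrile, in free energy (low modes after Grimme, 1 M), above the complex of the two partners.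

Where does the step lead? The step has a reaction energy of -11.8 kcal/mol at ωB97M-V/def2-TZVP//B3LYP-D3(BJ)/ma-def2-SVP (with p functions on hydrogen) in a conductor-like polarizable continuum model of acetonitrile, in electronic energy, between the minima at the two ends of the path. The same path has a reaction energy of -8.5 kcal/mol at B3LYP-D3(BJ)/ma-def2-SVP (with p functions on hydrogen) in a conductor-like polarizable continuum model of acetonitrile, in electronic energy, between the minima at the two ends of the path.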